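Two bonds have to break in `COc1ccc([C:3]2=[CH:1][C@H:8](C)[S:5](=O)(=O)[CH2:6]2)cc1>>COc1ccc([C:3](/[CH:1]=[CH:8]\C)=[CH2:6])cc1.O=[S:5]=O`: C8-S5 and C6-S5. No bond between separate atoms has to be made. As drawn, from left to right, this step is a cheletropic loss of sulfur dioxide from a 3-sulfolene to a diene.

Look at the starting material, `COc1ccc([C:3]2=[CH:1][C@H:8](C)[S:5](=O)(=O)[CH2:6]2)cc1`. It is a five-membered ring of four carbons and one sulfur, linked in the order C3, C1, C8, S5, C6 and back to C3. The sulfur, S5, is a sulfone centre. It carries two oxygens, each drawn with a double bond, and its only links to carbon are the two bonds that break. The ring has one carbon-carbon double bond, between C3 and C1. C1 carries a single hydrogen. C3, the other end of that double bond, bears the aromatic group, a benzene ring with a methoxy group para to the point of attachment. C6 is a methylene group with two hydrogens, lying between C3 and S5. C8 lies between C1 and S5 and holds one hydrogen and a methyl group; it is the stereocentre of the molecule. The two carbons attached to sulfur therefore differ as drawn: C6 has only hydrogens, and C8 has the methyl group.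

Now follow the bonds through to the products. With S5 gone from both carbons, the ring is open. C8-C1 rises to a double bond and C3-C6 rises to a double bond, while C1-C3 drops to a single bond. The four carbons C6, C3, C1 and C8 now form an open chain, the diene `[CH2:6]=[C:3](/[CH:1]=[CH:8]\C)c1ccc(OC)cc1`. The sulfur leaves with both its oxygens as sulfur dioxide, `O=S=O`, so one molecule goes in and two come out. The aromatic group stays on C3, now an inner carbon of the diene, next to the methylene end at C6. The methyl group stays on C8, now the other end of the diene, and C8 is no longer a stereocentre. The product is drawn with C3 and the methyl group on the same side of the C8-C1 double bond. The methoxy group and the benzene ring come through the step as they went in.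

A bond's progress is the share made of its change in Wiberg bond order from end to end of the path; the energies, electronic, in the gas phase, at B3LYP-D3(BJ)/def2-SVP, count from the minimum at the reactant end of the path. The barrier comes to 23.8 kcal/mol, the reaction energy to +4.9 kcal/mol. At the saddle point C8-S5 measures 2.53 Å (bond order 0.24) and C6-S5 measures 2.13 Å (bond order 0.46). 55%: so far, on the mean, the two breaking bonds have come at the saddle point; over 408 steps of the class, computed alike, the median is 54%, and the middle eight tenths run from 50% to 58%: this step lies inside that span. Cut in two at their median reaction energy, +1.1 kcal/mol, these steps stand so: the half with the lower reaction energies has its saddle points at a median of 54%, the other half at 55%: within a point of each other: in this class the two halves do not part; this step is of the half with the higher reaction energies. Three classes computed alike, in the order of their median reaction energies, each with that median and with the median of how far the bonds have come at its saddle points: 166 steps of the kind a 1,3-dipolar cycloaddition of a nitrile ylide to an alkene: -61.9 kcal/mol, 23%; 614 steps of the kind a hetero-Diels-Alder reaction of a diene with a heterodienophile: -15.4 kcal/mol, 43%; this step's own class, 408 steps: +1.1 kcal/mol, 54%. Within 4 points of the median of this step's class: there lie eight of ten or more of its steps, and so much a next step of the class has to allow for. On the same geometries the more reliable ωB97M-V/def2-TZVP gives this step a barrier of 38.2 kcal/mol and a reaction energy of +17.3 kcal/mol. At ωB97M-V/def2-TZVP the median reaction energy for this step's class would be about +14 kcal/mol in place of +1.1 kcal/mol. At ωB97M-V/def2-TZVP the median reaction energy for the 1,3-dipolar cycloaddition of a nitrile ylide to an alkene would be about -70 kcal/mol in place of -61.9 kcal/mol.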